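Every bond stays in place on both sides of this step, and the start and the end are drawn alike. `c1cccc(C2CCN(CC2)[CH2:4][C:7]([NH:2][c:5]2[c:1](cc(cc2C)Cl)C)=[O:3])n1` the origin of the structures and energies is a neural network potential, OrbMol v2. I read the drawing atom by atom. N2 carries H2 and an aryl ring, joined through C5. C7 carries O3 and C4, and C4 is a methylene group. From C4 a piperidine ring hangs by its nitrogen, and the far carbon of that ring holds a pyridine ring. Beside C5 the aryl ring has C1 with its methyl group, and the other flank carries a methyl group too. A chlorine sits opposite C5. The motion is a turn around the carbon-nitrogen bond in an N-aryl amide. Now I list what the drawing leaves open. Which group faces O3 at each end? Which way do C5 and H2 lean at the top? Does C7-N2 stretch there, and does C7-C4 take part? Does N2 keep its three bonds in one plane? Does the aryl ring stay still meanwhile? How tall is the climb? I take the sides first. In the first minimum C5 stands on the side of O3, and in the second minimum H2 does. The dihedral angle O3-C7-N2-H2 is about 170° in the first minimum, 51° at the transition state and about 5° in the second minimum. The dihedral angle O3-C7-N2-C5 is about 5° in the first minimum, -74° in the transition structure and about -175° in the second minimum. At the saddle point C5 and H2 straddle the carbonyl plane and lean toward O3. Only one of the two ways over the top was calculated. Then I follow the bonds. C7-N2 goes from 1.37 Å through 1.45 Å at the saddle to 1.37 Å. C7-C4 is 1.53 Å at all three points. The angle sum at N2 moves from 359° through about 335° at the transition state to 360°. Then I look at the aryl ring. C5-N2 turns as well on the way. At the transition state the tilt about C5-N2, counted from flat, comes to about 35°; it is about 65° in the first minimum and about 65° in the second minimum. OrbMol v2 approximates ωB97M-V/def2-TZVPD. Now I turn to the energies. Counting starts at the first minimum, with gas-phase electronic energy. I find a barrier of 19.0 kcal/mol. The barrier comes from one initial conformer. The second minimum sits 1.8 kcal/mol above the first. That leaves 17.2 kcal/mol for the reverse step.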